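`C1CC1[N+:4](=[CH2:9])[O-:7].C[C:5](C)=[CH:8]CC#N`

Two bonds have to be made here, C9-C5 and O7-C8, and the reaction on the board is `C1CC1[N+:4](=[CH2:9])[O-:7].C[C:5](C)=[CH:8]CC#N>>C[C:5]1(C)[CH2:9][N:4](C2CC2)[O:7][C@H:8]1CC#N`. On the left, N4 carries a formal positive charge and a three-membered carbon ring. N4 is double-bonded to the methylene carbon C9 and single-bonded to O7, which carries the formal negative charge. On the right, C5 bears two methyl groups, C8 bears one hydrogen and the cyanomethyl group, and these two carbons share the double bond.

No bond is drawn as broken outright. C9-N4 drops to a single bond and C5-C8 drops to a single bond. Each new bond joins an end of the unit C9, N4, O7 to an end of the alkene: C9 pairs with C5, the carbon with the two methyl groups, and O7 pairs with C8, the carbon with the cyanomethyl group. Walking around the drawn product, we pass C5, C9, N4, O7, C8 and return to C5, which makes a five-membered ring. N4 and O7 are drawn neutral there, and C8 is drawn as a stereocentre. The cyano group and the three-membered ring look alike on both sides of the arrow.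

The step drawn here, read from left to right, is a 1,3-dipolar cycloaddition of a nitrone to an alkene.

The arrangement we follow is exo, with the cyanomethyl group as the reference group.

Now we want numbers along the path, and we fix our terms: energies are given in electronic energy at B3LYP-D3(BJ)/def2-SVP in the gas phase and a barrier is counted from the complex of the two partners, unless something else is named. Likewise, the charges are IAO charges and the bond orders are of Wiberg's kind, in the IAO basis.

Let us keep our eyes on C9 and C5, and on O7 and C8. Where along the path does the transition state lie, and how far apart do these atoms stand there? In the calculation, 50% of the way along the stretch of the path in which the bonds change, the electronic energy at B3LYP-D3(BJ)/def2-SVP in the gas phase lies 16.9 kcal/mol above the complex of the two partners; C9-C5 measures 2.10 Å (bond order 0.44), O7-C8 measures 2.13 Å (0.34).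

How high is this saddle point? The calculation gives a barrier of 16.9 kcal/mol at B3LYP-D3(BJ)/def2-SVP in the gas phase, in electronic energy, above the complex of the two partners. Beside it stands a barrier of 19.9 kcal/mol at ωB97M-V/def2-TZVP//B3LYP-D3(BJ)/def2-SVP in the gas phase, in electronic energy, above the complex of the two partners.

How far have the two forming bonds come there? By the computed bond orders, the two forming bonds have made 41% of their change in bond order at the transition state, on average: by that measure (under 40% early, over 60% late) it is central; where it lies on the way, in per cent of the stretch, is another measure. Along the path the bonds change in one stage.

Past the saddle point we stay with C9-C5 and O7-C8: 98% of the way along the stretch of the path in which the bonds change, the electronic energy at B3LYP-D3(BJ)/def2-SVP in the gas phase lies 9.7 kcal/mol below the complex of the two partners; C9-C5 measures 1.58 Å (bond order 0.93), O7-C8 measures 1.60 Å (0.85).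

The path goes on beyond the point at 98% of that stretch: the energy there is still 7.5 kcal/mol above the minimum at the product end of the path. For the step as a whole we have a reaction energy of -17.2 kcal/mol at B3LYP-D3(BJ)/def2-SVP in the gas phase, in electronic energy, between the minima at the two ends of the path.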